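`CC(C)/[CH:2]=[S+:8]/[O-:6].CC(C)(C)[C:5]#[CH:9]`

Two reactions, one difference. Both start from `CC(C)/[CH:2]=[S+:8]/[O-:6]`, where C2 carries an isopropyl group and a hydrogen and is doubly bonded to S8, with O6 on S8. The other molecule is a terminal alkyne: C9 carries hydrogen and C5 carries the group that varies, tert-butyl in `C#CC(C)(C)C` and pentafluorophenyl in `C#Cc1c(F)c(F)c(F)c(F)c1F`. The tert-butyl reaction, with its atoms labelled, is `CC(C)/[CH:2]=[S+:8]/[O-:6].CC(C)(C)[C:5]#[CH:9]>>CC(C)[C@H:2]1[S:8][O:6][CH:9]=[C:5]1C(C)(C)C`.

C2-C5 and O6-C9 are the two bonds that form, and C2, S8, O6, C9 and C5 close a five-membered ring. The varied group stands on C5, an atom that gains a bond, and next to C9, the other alkyne carbon, which gains one too. How high is the barrier with each group? And what differs between the two members at the transition state?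

The barrier comes first. In what follows, the level is ωB97M-V/def2-TZVP//B3LYP-D3(BJ)/def2-SVP in the gas phase and the energies are given in electronic energy, unless something else is named; a barrier is counted from the separated molecules. In the calculation, from the tert-butyl member to the pentafluorophenyl member the barrier in electronic energy above the separated molecules at ωB97M-V/def2-TZVP//B3LYP-D3(BJ)/def2-SVP in the gas phase goes down by 6.2 kcal/mol, from 25.9 kcal/mol to 19.7 kcal/mol. With the method used for the geometries, the barrier in electronic energy above the separated molecules at B3LYP-D3(BJ)/def2-SVP in the gas phase for the tert-butyl member, 14.9 kcal/mol, is higher than that for the pentafluorophenyl member, 7.5 kcal/mol.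

Now for how far each bond has changed: the bond orders are of Wiberg's kind, in the IAO basis, at B3LYP-D3(BJ)/def2-SVP. Along the path, the transition state is early in both members.

The varied group stands on C5. The bond to ask about next is C2-C5, which ends there. How far has it come in each member? The computed transition states answer in bond order: the share of its change in bond order that C2-C5 has made at the transition state of the tert-butyl member, 31%, is larger than that at the transition state of the pentafluorophenyl member, 25%. Across the pair, the two members are about the same in the C2-C5 distance and the share of its change in bond order that O6-C9 has made, all at the transition state.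

Then O6-C9, the bond that closes at C9. How long is it in each member? In the optimised structures, O6-C9 at the transition state of the pentafluorophenyl member, 1.93 Å, is shorter than that bond at the transition state of the tert-butyl member, 2.02 Å.

How do the two new bonds stand to each other in the tert-butyl member? There, O6-C9 and C2-C5 are about equally far along at the transition state of the tert-butyl member.

Where does the step end, once the ring is closed? For the two products, the reaction energy in electronic energy between the separate, relaxed molecules of the two sides at ωB97M-V/def2-TZVP//B3LYP-D3(BJ)/def2-SVP in the gas phase for the pentafluorophenyl member, -54.8 kcal/mol, is lower than that for the tert-butyl member, -49.6 kcal/mol.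

Does the barrier go along with the O6-C9 distance at the transition state?

In this pair the lower barrier in electronic energy above the separated molecules at ωB97M-V/def2-TZVP//B3LYP-D3(BJ)/def2-SVP in the gas phase goes with the shorter O6-C9 distance at the transition state.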